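`COC(=O)C[N:8]=[N+:4]=[N-:9].FC[C:5]#[CH:2]`

N8 of the azide carries a methylene group, and that methylene carries the methyl ester group. C5 of the alkyne carries a fluoromethyl group, and C2 carries a hydrogen. The reaction as drawn is `COC(=O)C[N:8]=[N+:4]=[N-:9].FC[C:5]#[CH:2]>>COC(=O)C[n:8]1[n:4][n:9][c:5](CF)[cH:2]1`.

As drawn, from left to right, this step is a 1,3-dipolar cycloaddition of an azide to an alkyne.

Which bonds must change? N8-C2 forms and N9-C5 forms. In the product, C5 keeps the fluoromethyl group beside N9, and C2 keeps its hydrogen beside N8. The product contains a five-membered ring.

What might the structures alone lead one to expect? The forecaster judged both partners only mildly activated. The forecaster reasoned that the fluoromethyl group should lower the alkyne orbital energies a little, and that the ester behind its methylene should change the azide very little. It expected a barrier typical of an azide and an alkyne meeting with no catalyst. It reasoned that the reaction should release energy strongly, since two pi bonds would be traded for two sigma bonds and a new ring would be created.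

How high is the barrier? Energies are given in electronic energy at ωB97M-V/def2-TZVP//B3LYP-D3(BJ)/def2-SVP in the gas phase and a barrier is counted from the separated molecules, unless something else is named. The climb to the saddle point is a barrier that comes to 17.2 kcal/mol above the separated molecules, in electronic energy at ωB97M-V/def2-TZVP//B3LYP-D3(BJ)/def2-SVP in the gas phase. The blind forecast of 25.0 kcal/mol for the barrier in electronic energy above the separated molecules at ωB97M-V/def2-TZVP//B3LYP-D3(BJ)/def2-SVP in the gas phase was 7.8 kcal/mol too high.

What does the kind of energy do to that figure? The first correction brings a barrier that comes to 17.8 kcal/mol above the separated molecules, in electronic energy with zero-point energy at ωB97M-V/def2-TZVP//B3LYP-D3(BJ)/def2-SVP in the gas phase. Enthalpy brings a barrier that comes to 17.5 kcal/mol above the separated molecules, in enthalpy at ωB97M-V/def2-TZVP//B3LYP-D3(BJ)/def2-SVP in the gas phase. Free energy brings a barrier that comes to 29.5 kcal/mol above the separated molecules, in free energy (harmonic, 1 atm) at ωB97M-V/def2-TZVP//B3LYP-D3(BJ)/def2-SVP in the gas phase. The low modes after Grimme give a barrier that comes to 30.4 kcal/mol above the separated molecules, in free energy (low modes after Grimme, 1 atm) at ωB97M-V/def2-TZVP//B3LYP-D3(BJ)/def2-SVP in the gas phase.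

A free energy for dissolved molecules takes as its standard state a fixed concentration of each species, the molar unit, in place of a fixed pressure. On that standard state the step shows a barrier that comes to 27.6 kcal/mol above the separated molecules, in free energy (harmonic, 1 M) at ωB97M-V/def2-TZVP//B3LYP-D3(BJ)/def2-SVP in the gas phase. The low modes after Grimme then give a barrier that comes to 28.5 kcal/mol above the separated molecules, in free energy (low modes after Grimme, 1 M) at ωB97M-V/def2-TZVP//B3LYP-D3(BJ)/def2-SVP in the gas phase.

What do other levels of theory give for the same structures? One set of structures, the saddle point and the minima on both sides as optimised at B3LYP-D3(BJ)/def2-SVP, gives a barrier in electronic energy above the separated molecules in the gas phase of 11.5 kcal/mol at B3LYP-D3(BJ)/def2-SVP, 17.2 kcal/mol at M06-2X/6-311+G(d,p), 17.1 kcal/mol at ωB97X-D/6-311+G(d,p) and 17.2 kcal/mol at ωB97M-V/def2-TZVP. Measured against the level of the geometry, going from B3LYP-D3(BJ)/def2-SVP to M06-2X/6-311+G(d,p)//B3LYP-D3(BJ)/def2-SVP, in electronic energy in the gas phase, raises the barrier, counted from the separated molecules, by 5.7 kcal/mol. For the remaining functional, going from B3LYP-D3(BJ)/def2-SVP to ωB97X-D/6-311+G(d,p)//B3LYP-D3(BJ)/def2-SVP, in electronic energy in the gas phase, raises the barrier, counted from the separated molecules, by 5.6 kcal/mol.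

Where does the step lead? The path ends with a reaction energy of -71.2 kcal/mol between the minima at the two ends of the path, in electronic energy at ωB97M-V/def2-TZVP//B3LYP-D3(BJ)/def2-SVP in the gas phase. The geometry's own level shows a reaction energy of -68.0 kcal/mol between the minima at the two ends of the path, in electronic energy at B3LYP-D3(BJ)/def2-SVP in the gas phase. The calculation also holds a reaction energy of -76.4 kcal/mol between the separate, relaxed molecules of the two sides, in electronic energy at ωB97M-V/def2-TZVP//B3LYP-D3(BJ)/def2-SVP in the gas phase. The blind forecast of -63.0 kcal/mol for the reaction energy in electronic energy between the separate, relaxed molecules of the two sides at ωB97M-V/def2-TZVP//B3LYP-D3(BJ)/def2-SVP in the gas phase was 13.4 kcal/mol too high.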